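A: On the left of `COc1cccc([C@@:7]2(C)[CH2:2][N:5](C)[C:4]2=O)c1>>COc1cccc([C:7](C)=[CH2:2])c1.C[N:5]=[C:4]=O`, C7 carries a methyl group and a methoxyphenyl ring, C2 is a methylene group, N5 carries a methyl group, and C4 is a carbonyl carbon.

B: How are these atoms linked?

A: They close one ring: C7 is joined to C2, C2 to N5, N5 to C4, and C4 back to C7.

B: And what changes on the way to the right-hand side?

A: C7-C4 breaks and C2-N5 breaks. C7-C2 rises to a double bond in the alkene, and N5-C4 rises to a double bond in the isocyanate.

A: The step drawn here, read from left to right, is a [2+2] cycloreversion of a beta-lactam to an alkene and an isocyanate.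

B: Then the questions are plain. How high is the saddle point of this step? Does one saddle point carry one number, or several? And which number do we mean when we say "the barrier"?

A: We need a convention for that: Unless something else is named, barriers are counted from the reactant at its lowest located minimum and given in electronic energy, in the gas phase, at ωB97M-V/def2-TZVP//B3LYP-D3(BJ)/def2-SVP.

A: For this step, the calculation finds a barrier of 61.5 kcal/mol in electronic energy above the reactant at its lowest located minimum at ωB97M-V/def2-TZVP//B3LYP-D3(BJ)/def2-SVP in the gas phase.

B: What happens if we keep the same structures and change only the level of the energy?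

A: In the calculation, one set of structures, the saddle point and the minima on both sides as optimised at B3LYP-D3(BJ)/def2-SVP, gives a barrier in electronic energy above the reactant at its lowest located minimum in the gas phase of 59.3 kcal/mol at B3LYP-D3(BJ)/def2-SVP, 56.8 kcal/mol at B3LYP-D3(BJ)/6-31G(d), 63.5 kcal/mol at ωB97X-D/def2-TZVP and 61.5 kcal/mol at ωB97M-V/def2-TZVP.

B: How far does each of the other levels move the number, counted against the level at which the structures were optimised?

A: For the first comparison, from B3LYP-D3(BJ)/def2-SVP to B3LYP-D3(BJ)/6-31G(d)//B3LYP-D3(BJ)/def2-SVP the barrier, counted from the reactant at its lowest located minimum, falls by 2.5 kcal/mol; both barriers are in electronic energy in the gas phase.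

A: For the second, from B3LYP-D3(BJ)/def2-SVP to ωB97X-D/def2-TZVP//B3LYP-D3(BJ)/def2-SVP the barrier, counted from the reactant at its lowest located minimum, rises by 4.2 kcal/mol; both barriers are in electronic energy in the gas phase.

B: And where does the step lead?

A: The path shows an 8.3 kcal/mol reaction energy in electronic energy between the minima at the two ends of the path at B3LYP-D3(BJ)/def2-SVP in the gas phase.

A: The calculation yields a 10.5 kcal/mol reaction energy in electronic energy between the minima at the two ends of the path at ωB97M-V/def2-TZVP//B3LYP-D3(BJ)/def2-SVP in the gas phase.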